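The 2-furyl member: `CC(C)/[CH:8]=[S+:1]/[O-:6].C/[CH:2]=[CH:4]\c1ccco1>>CC(C)[C@H:8]1[S:1][O:6][C@H:2](C)[C@@H:4]1c1ccco1`

The trifluoromethyl member: `CC(C)/[CH:8]=[S+:1]/[O-:6].C/[CH:2]=[CH:4]\C(F)(F)F>>CC(C)[C@@H:8]1[S:1][O:6][C@@H:2](C)[C@H:4]1C(F)(F)F`

Taken from left to right as drawn, the one reaction is a 1,3-dipolar cycloaddition of a sulfine (a thiocarbonyl oxide) to an alkene and so is the other.

Same in both: the left-hand side holds the sulfine, with an isopropyl group on C8, C8 double-bonded to S1, and S1 carrying O6, a formal plus on S1 and a formal minus on O6. Beside it stands an alkene, C2 double-bonded to C4, with a methyl group on C2. The right-hand side of each member is one molecule: a five-membered ring running C8, S1, O6, C2, C4 and back to C8, with one sulfur, one oxygen and three carbons in it and no formal charges. Two bonds are new there: C8-C4 forms, joining the sulfine carbon to the alkene carbon C4, and O6-C2 forms, joining the sulfine oxygen to C2. Two double bonds are gone: C8-S1 drops to a single bond, and C4-C2 drops to a single bond.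

Now the one difference. C4 bears a 2-furyl group in the 2-furyl member and a trifluoromethyl group in the trifluoromethyl member. On the left-hand side that group sits directly on an alkene carbon whose bonds change; on the right-hand side it sits on the same atom, now a ring carbon bonded to both C8 and C2.

Both reaction energies are defined alike: the difference between the separate, relaxed molecules of the two sides, with the left-hand side subtracted; the four numbers rest on the structures optimised at B3LYP-D3(BJ)/def2-SVP, on which the harmonic frequencies are computed at the same level; reaction energies are ranked with their signs, the more negative being the lower, and not ranked at 1.0 kcal/mol or less apart; the reaction energies compared come from the single level B3LYP-D3(BJ)/def2-SVP, for the gas phase; zero-point correction means adding, for each molecule, the energy that its harmonic vibrations keep at absolute zero. In electronic energy the reaction energy of the 2-furyl member is -41.7 kcal/mol and that of the trifluoromethyl member -48.2 kcal/mol, so that the trifluoromethyl member lies 6.5 kcal/mol lower. In the zero-point-corrected energy, -37.3 kcal/mol is computed as the reaction energy of the 2-furyl member, -43.3 kcal/mol as that of the trifluoromethyl member; the difference comes to 6.0 kcal/mol, and the lower value belongs to the trifluoromethyl member. The difference, the trifluoromethyl member's reaction energy less the 2-furyl member's, is itself a reaction energy: that of a formal exchange, the trifluoromethyl member's reaction run forwards and the 2-furyl member's run backwards. On going from electronic energy to the zero-point-corrected energy the reaction energy of the 2-furyl member shifts by +4.4 kcal/mol, the one of the trifluoromethyl member by +4.9 kcal/mol; the difference between the two changes by 0.5 kcal/mol, from -6.5 kcal/mol to -6.0 kcal/mol. For 480 pairs from 376 reactions of the class, the median sizes are 4.8 kcal/mol for the shift of a reaction energy and 0.2 kcal/mol for the change of a difference; in eight pairs out of ten the change stays at 0.4 kcal/mol or less; a lower member is named in electronic energy in 374 pairs; in the zero-point-corrected energy that member stays lower in 360, gives way in none, and the call is too close in 14; this pair is part of that count. In the case of one more pair from this class, the difference in electronic energy serves as the estimate in the zero-point-corrected energy, to within 0.4 kcal/mol eight times out of ten; in 360 of the 374 ranked pairs the lower member stays the same; single reaction energies are shifted at least twice as much, 4.8 kcal/mol against 0.2 kcal/mol in the median; what is measured is the change of the kind of energy, not the error of the harmonic treatment. For this pair the rule is off by 0.5 kcal/mol, a miss outside the 0.4 kcal/mol that covers eight pairs in ten; and the trifluoromethyl member keeps the lower reaction energy from electronic energy to the zero-point-corrected energy.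

How often such an estimate holds was counted on some computed cases of the class; for further cases it may hold less often.

Oxidised sulfur needs a larger basis than def2-SVP. The electronic reaction energies are better taken from ωB97M-V/def2-TZVP, which on the same geometries gives -35.6 kcal/mol for the 2-furyl member and -38.2 kcal/mol for the trifluoromethyl member.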